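`CC(C)[C:7](=[CH2:8])[CH2:4][B-:9](F)(F)[N+:2](C)=[CH2:1]`

The bond to be made is C8-C1 and the bond to be broken is C4-B9, in the reaction `CC(C)[C:7](=[CH2:8])[CH2:4][B-:9](F)(F)[N+:2](C)=[CH2:1]>>CC(C)[C:7]([CH2:8][CH2:1][N:2](C)[B:9](F)F)=[CH2:4]`. The step drawn here, read from left to right, is a transfer of the allyl group from boron to the imine carbon within the adduct of an allylborane with an imine, over a ring of six, giving an aminoborane. The reactant carries two formal charges, negative on B9 and positive on N2. B9 bears two fluorines, the methylene carbon C4 and N2. C1, the imine carbon, is a methylene end joined by a double bond to N2, and N2 also bears a methyl group. C4 is joined to C7, and C7 bears the isopropyl group and a double bond to the methylene end C8. The new bond joins the two methylene ends, C8 and C1. C8-C7 drops to a single bond, C7-C4 rises to a double bond, and N2-C1 drops to a single bond. The product carries no formal charge. In it, N2 bears the methyl group, C1 and B9, while C4 is now the methylene end of the double bond at C7. The level is B3LYP-D3(BJ)/def2-SVP throughout, and the kind of energy is electronic; every barrier is taken from the reactant at its lowest located minimum; every structure stays as optimised in the gas phase; a solvent model changes the energy alone. The transition state computed for this step is a boat. The barrier of this step is 10.8 kcal/mol in the gas phase, 13.8 kcal/mol in a conductor-like polarizable continuum model of acetonitrile; the shift with the change of medium is +3.0 kcal/mol. In the class as counted, 81 steps, a median shift of +2.1 kcal/mol is found, and a span of +0.9 kcal/mol to +3.2 kcal/mol for eight of ten; this step is one of the counted; it lies within that span. With a further step of the class in view, the barrier in the gas phase plus 2.1 kcal/mol serves as the estimate of the one in the conductor-like model of acetonitrile; the margin that goes with the estimate is 1.2 kcal/mol, the farthest that the span runs from its median; the margin tells how well the one medium's barrier can stand in for the other's, nothing on the continuum model's accuracy; more than half of the median shift is margin here (1.2 kcal/mol of 2.1 kcal/mol): the direction carries to a further step, the size much less so. For the step at hand, 10.8 kcal/mol plus 2.1 kcal/mol gives 12.9 kcal/mol; the calculation in the conductor-like model of acetonitrile gives 13.8 kcal/mol, so that 0.9 kcal/mol lies between the two, inside the margin; with nothing added the gap would be 3.0 kcal/mol.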